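`O[C@H]1CN2[C@@H](C1)C(N[C@H](C2=O)COC(=O)[C@@H]([NH2+:7][C@@:9](Oc1ccccc1)(OC(C)(C)C)[O-:1])C(C)C)=O.c1ccc[c:8]([nH:3]1)=[O:10]`

Two bonds have to form, O1-H3 and H7-O10, and two have to break, N7-H7 and N3-H3, in the reaction as drawn: `O[C@H]1CN2[C@@H](C1)C(N[C@H](C2=O)COC(=O)[C@@H]([NH2+:7][C@@:9](Oc1ccccc1)(OC(C)(C)C)[O-:1])C(C)C)=O.c1ccc[c:8]([nH:3]1)=[O:10]>>[C@@H]([NH:7][C@:9](Oc1ccccc1)([OH:1])OC(C)(C)C)(C(OC[C@@H]1NC([C@H]2N(C[C@@H](C2)O)C1=O)=O)=O)C(C)C.[c:8]1([OH:10])[n:3]cccc1`. In kind, the step is a proton relay through 2-pyridone that turns a zwitterionic tetrahedral adduct into the neutral one.

I look at the neighbours of those atoms. In the substrate, N7 bears H7 and a positive charge, and it is bonded to C9. C9 also carries O1, which has a negative charge, along with a phenoxy group and a tert-butoxy group. In the pyridone, H3 is on the ring nitrogen N3, and N3 is bonded to C8, which has O10 as its carbonyl oxygen. In the products, the former H3 is on O1, the former H7 is on O10, and N3 has lost its hydrogen. Each molecule gives up one hydrogen and takes up the other.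

What do these four bonds measure at each stage of the drawing? The two bonds to nitrogen show N7-H7 of length 1.05 Å at the path's reactant end and N3-H3 measuring 1.05 Å at the reactant end of the path. The two bonds to oxygen show O1-H3 measuring 1.00 Å at the product end and H7-O10 measuring 1.00 Å in the path's last minimum.

Now the transition state: where is each hydrogen between its two neighbours? Around H3 the computation gives O1-H3 of length 1.20 Å in the transition state and N3-H3 measuring 1.28 Å at the saddle point. Around H7 the computed structure shows N7-H7 of length 1.20 Å at the saddle and H7-O10 measuring 1.30 Å at the transition state.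

How much bonding does each hydrogen share with each neighbour? Bond orders are Wiberg's, from GFN2-xTB. H3 has a bond order of 0.43 for O1-H3 at the saddle point and a bond order of 0.43 for N3-H3. H7 has a bond order of 0.53 for N7-H7 and a bond order of 0.34 for H7-O10. And what of the two carbon-oxygen bonds next to the moving hydrogens? Here the computation gives a bond order of 1.16 for C9-O1 and a bond order of 1.34 for O10-C8.

What remains for a chemist is the cost of this exchange, and where it comes out. Numbers mean gas-phase free energy (low modes after Grimme, at 298 K and 1 atm), measured from the starting minimum, unless said otherwise; at the reactant end the molecules lie together as one complex. The energies and coordinates were obtained with the neural network potential OrbMol v2. This step has a barrier of 1.9 kcal/mol. Next comes a reaction energy of -2.3 kcal/mol from start to end of the path, where the products lie together as one complex. One initial conformer stands behind the barrier. The potential imitates ωB97M-V in def2-TZVPD. A correction fitted to DFT on steps of this kind lowered the energy of the saddle point by three tenths of a kcal/mol.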